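I write the step down before anything else: `CC[C:6](=[O:5])[C@:3](O)([O-:7])[CH:1](F)F>>CC[C@@:6]([O-:5])([C:3](O)=[O:7])[CH:1](F)F`. The forecaster thought that the negative oxygen O7 would push electron density into C3. It reasoned that C3 would expel the difluoromethyl carbon C1 with its bonding pair. The forecaster pictured C1 attacking the ketone carbon C6 in a bridged arrangement.

As drawn, from left to right, this step is a 1,2-shift of a carbon group in the hydroxide adduct of an aliphatic 1,2-diketone, the migration step of the benzilic acid rearrangement.

I check the atoms myself. C3 carries a hydroxyl group, the negative oxygen O7, C1 and C6. C1 carries two fluorines and a hydrogen. C6 carries an ethyl group and the carbonyl oxygen O5. On the right side, C6 holds C1, C3, the ethyl group and O5, now the negative oxygen. C3 is a carboxylic acid carbon there, with its hydroxyl group and O7. So C1 moves from C3 to C6 and takes its two fluorines and its hydrogen along. C3 and C6 stay joined on both sides. The ethyl group stays on C6. The hydroxyl group stays on C3. Each side carries one negative charge. I commit to that reading.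

Two bonds are at stake: C3-C1 breaks and C1-C6 forms. C6-O5 drops to a single bond. O7-C3 rises to a double bond. O7 and O5 trade roles.

Back to the forecast. The forecaster thought the two fluorines would stabilise the partial negative charge on the migrating carbon. It judged the driving force to be large. It concluded that such a shift should have a barrier held down by that driving force. It expected an early transition state. It expected C3-C1 to be stretched only moderately and C1-C6 to be still long.

Four items now wait for an answer: the barrier, the two lengths and the position of the transition state. I take them one at a time, geometry before energy.

What sort of point do I have? The optimised structure has a single imaginary frequency of 259i cm-1. The path has a single stage.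

I follow the breaking bond. The path opens with C3-C1 at 1.55 Å at the reactant end of the path. Then I read C3-C1 at 2.14 Å at the transition state. The forecast of 1.92 Å for C3-C1 came out 0.22 Å too short.

Now the forming bond, from the product side. The path closes with C1-C6 at 1.56 Å at the product end of the path. Back at the transition state I read C1-C6 at 2.28 Å at the transition state. The forecast of 2.15 Å for C1-C6 came out 0.13 Å too short, which counts as a hit. C3-C1 at the transition state, 2.14 Å, is shorter than C1-C6, 2.28 Å.

Lengths are settled. I need a measure of progress now. Bond orders are Wiberg bond orders in the IAO basis and charges are IAO charges, at B3LYP-D3(BJ)/ma-def2-SVP (with p functions on hydrogen). How far has each bond come? The two bonds at stake carry a bond order of 0.23 for C1-C6 at the transition state and a bond order of 0.32 for C3-C1. The two carbon-oxygen bonds carry a bond order of 1.49 for O7-C3 and a bond order of 1.58 for C6-O5. C1-C6 has covered 25% of the way to its product bond order. C3-C1 has covered 65% of the way to its product bond order. At the transition state, C1-C6 is less advanced than C3-C1. The two forming and breaking bonds have made 45% of their change in bond order on average at the transition state, with a synchronicity of 0.56 at the transition state. The imaginary mode has its own split: C1-C6 makes up 35% of the stretching of the two forming and breaking bonds in the imaginary mode, and C3-C1 makes up 65% of the stretching of the two forming and breaking bonds in the imaginary mode. The blind forecast that the transition state would be early does not hold: the saddle point is central.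

Energies remain. The level is ωB97M-V/def2-TZVP//B3LYP-D3(BJ)/ma-def2-SVP (with p functions on hydrogen) in a conductor-like polarizable continuum model of water and the energies are given in electronic energy, unless something else is named; a barrier is counted from the reactant at its lowest located minimum; the geometries were optimised in that medium too. Between the two ends of the step comes a reaction energy of -4.7 kcal/mol in electronic energy between the separate, relaxed molecules of the two sides at ωB97M-V/def2-TZVP//B3LYP-D3(BJ)/ma-def2-SVP (with p functions on hydrogen) in a conductor-like polarizable continuum model of water. One check on the medium comes next. Going from the gas phase to a conductor-like polarizable continuum model of water at B3LYP-D3(BJ)/ma-def2-SVP (with p functions on hydrogen), both on the geometries optimised in a conductor-like polarizable continuum model of water, in electronic energy, moves the barrier, counted from the reactant at its lowest located minimum, by 1.0 kcal/mol, which counts as about the same. Now the height of the climb, level by level. The barrier in electronic energy above the reactant at its lowest located minimum in a conductor-like polarizable continuum model of water, always with the saddle point and the minima on both sides as optimised at B3LYP-D3(BJ)/ma-def2-SVP (with p functions on hydrogen), comes to 24.3 kcal/mol at B3LYP-D3(BJ)/ma-def2-SVP (with p functions on hydrogen), 28.0 kcal/mol at M06-2X/def2-TZVP, 24.8 kcal/mol at PBE0-D3(BJ)/def2-TZVP, 26.9 kcal/mol at ωB97X-D/def2-TZVP and 28.1 kcal/mol at ωB97M-V/def2-TZVP. The blind forecast of 12.0 kcal/mol for the barrier in electronic energy above the reactant at its lowest located minimum at ωB97M-V/def2-TZVP//B3LYP-D3(BJ)/ma-def2-SVP (with p functions on hydrogen) in a conductor-like polarizable continuum model of water came out 16.1 kcal/mol too low.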